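`C[C:7]1=[CH:10][CH2:1][C:2](c2ccc(C#N)cc2)=[CH:9][CH2:6]1`

Which of the bonds H1-H6, H1-C1 and C6-H6 have to be made, and which broken, in `C[C:7]1=[CH:10][CH2:1][C:2](c2ccc(C#N)cc2)=[CH:9][CH2:6]1>>C[c:7]1[cH:10][cH:1][c:2](-c2ccc(C#N)cc2)[cH:9][cH:6]1.[H][H]`?

The step drawn here, read from left to right, is a loss of dihydrogen from a cyclohexa-1,4-diene to an arene.

H1-H6 forms; H1-C1 and C6-H6 break. Each broken bond joins a ring carbon to a hydrogen, and the new bond joins those two hydrogens to each other.

Where do these hydrogens sit in the reactant? Its six-membered carbon ring runs C1, C2, C9, C6, C7, C10 and back to C1. C1 and C6 are the two methylene carbons, each with two hydrogens: H1 is one of the pair on C1, H6 one of the pair on C6. These two carbons stand opposite each other in the ring, with two ring atoms between them on either way round.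

What occupies the other four ring atoms? C7 and C10 are joined by a double bond, as are C2 and C9. C7 bears a methyl group and C10 a hydrogen. C2 bears a phenyl ring with a cyano group at the position opposite its link to C2, and C9 bears a hydrogen.

Which ring bonds change? C1-C10, C1-C2, C7-C6 and C6-C9, all drawn single in the reactant, gain double-bond character, while C10-C7 and C9-C2, drawn double, give up part of theirs.

What is new in the products? The six ring carbons now form a benzene ring, in which C1 and C6 each bear one hydrogen, and H1 and H6 stand apart as a molecule of dihydrogen.

Both barriers are electronic energies in the gas phase, counted from the reactant at its lowest located minimum, on geometries from B3LYP-D3(BJ)/def2-SVP. At B3LYP-D3(BJ)/def2-SVP this step's barrier is 46.4 kcal/mol, at ωB97M-V/def2-TZVP 50.0 kcal/mol: a move by +3.6 kcal/mol. In its class, 73 steps computed alike, the same change comes to +3.6 kcal/mol in the median and to between +3.2 kcal/mol and +4.0 kcal/mol in eight of ten: this step lies inside that span. Add the class's median to a barrier at B3LYP-D3(BJ)/def2-SVP: in eight of ten or more of these steps the sum lay within 0.4 kcal/mol of the barrier at ωB97M-V/def2-TZVP; on a next step of the class allow for as much. On this step itself 46.4 kcal/mol with the median added gives 50.0 kcal/mol, 0.0 kcal/mol from the 50.0 kcal/mol at ωB97M-V/def2-TZVP: within that allowance; taken as it is, the barrier at B3LYP-D3(BJ)/def2-SVP misses that at ωB97M-V/def2-TZVP by 3.6 kcal/mol; this step is itself among the 73 steps counted.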